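In `CO[CH:6]=[C:7]=O.CC[C:8](C)=[C:3]=O>>CC[C@:8]1(C)[C:7](=O)[C@H:6](OC)[C:3]1=O` the bonds to be made are C6-C3 and C7-C8, and the bonds to be given up are the double bonds C6-C7 and C8-C3, each of which drops to a single bond. As drawn, from left to right, this step is a [2+2] cycloaddition of two ketenes to a cyclobutane-1,3-dione.

One molecule, `CO[CH:6]=[C:7]=O`, is methoxyketene. C7 is its ketene carbon: it carries the carbonyl oxygen and is double-bonded to C6. C6 is the substituted end of that unit, and it bears one hydrogen and a methoxy group. The other molecule, `CC[C:8](C)=[C:3]=O`, is ethylmethylketene. C3 is its ketene carbon, again with a carbonyl oxygen, and it is double-bonded to C8. C8 is the substituted end here, bearing an ethyl group and a methyl group, with no hydrogen on it.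

Each molecule therefore brings one ketene carbon and one substituted end, and the two new bonds pair them crosswise. The new bond C6-C3 joins the substituted end of methoxyketene to the ketene carbon of ethylmethylketene. The new bond C7-C8 joins the ketene carbon of methoxyketene to the substituted end of ethylmethylketene. Neither new bond links two ketene carbons, and neither links two substituted ends. No atom is lost from either molecule.

What is new in the product, `CC[C@:8]1(C)[C:7](=O)[C@H:6](OC)[C:3]1=O`, is a four-membered carbon ring carrying two ketone groups. C7 and C3 are now the ketone carbons, and they sit opposite each other in that ring. C6 keeps its hydrogen and methoxy group, while C8 now has four carbons attached. Both C6 and C8 are drawn as stereocentres.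

Electronic energies in the gas phase, barriers from the separated molecules; both levels on geometries from B3LYP-D3(BJ)/def2-SVP. The barrier of this step: 13.0 kcal/mol at B3LYP-D3(BJ)/def2-SVP; 18.0 kcal/mol at ωB97M-V/def2-TZVP; the move, +5.0 kcal/mol. Eight of ten of the 99 steps of its class computed alike show a move between +3.6 kcal/mol and +5.9 kcal/mol, with a median of +4.6 kcal/mol: this step lies inside that span. For a next step of this class computed alike: add the class's median to the barrier at B3LYP-D3(BJ)/def2-SVP and allow for 1.3 kcal/mol: so near the sum came to the barrier at ωB97M-V/def2-TZVP in eight of ten or more of these steps. On this step itself 13.0 kcal/mol with the median added gives 17.6 kcal/mol, 0.4 kcal/mol from the 18.0 kcal/mol at ωB97M-V/def2-TZVP: within that allowance.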